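How far from the central sulfur do the incoming and the outgoing sulfur stand at the top of this step? On the board we have `C1CC1[S-:2].C[S:4][S:7]c1ccccn1>>C[S:4][S:2]C1CC1.c1ccc([S-:7])nc1`. The step drawn here, read from left to right, is a thiol-disulfide exchange, in which a thiolate attacks one sulfur of a disulfide and the other sulfur leaves as a thiolate. This calculation treats one thiolate anion and one disulfide in a continuum model of the solvent, with no explicit solvent molecule and with no thiol or added base. Partner A is `[S-:2]C1CC1`, which bears S2, and partner B is `C[S:4][S:7]c1ccccn1`, which bears S4 and S7.

Let us read the drawing slowly. S2 sits on a three-membered carbon ring and carries the formal negative charge. S4 bears a methyl group. S7 is attached to a pyridine ring, on the carbon next to the ring nitrogen. One bond forms, S2-S4, and one breaks, S4-S7, so S4 is the atom under attack, and on the right of the arrow the formal negative charge stands on S7.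

That leaves us several open questions. Does S2 arrive in line with the bond it displaces? What happens to S4-S7 by the time S2 is close? Which partner gives electrons, and which partner pays to change shape?

We start with the line of the three sulfur atoms. The optimised saddle point has an angle S2-S4-S7 of 174° at the transition state. Its two reacting bonds are the ones we came for, and there we find S2-S4 at 2.71 Å and S4-S7 at 2.32 Å at the transition state. The ends of the path give us the reference values, S4-S7 at 2.10 Å at the reactant end of the path and S2-S4 at 2.10 Å at the product end of the path.

For the next question we adopt a convention: bond orders are Wiberg bond orders in the IAO basis and charges are IAO charges, at B3LYP-D3(BJ)/ma-def2-SVP (with p functions on hydrogen). How far has each bond come? S2-S4 has made 32% of its change in bond order at the transition state, and S4-S7 has made 33% of its change in bond order. Where between the two ends of the path does that place the structure? The saddle point is early.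

Now we follow the electrons. Partner A has given up 0.35 e of charge at the transition state. On the attacking sulfur, the charges we compare are -0.84 e on S2 at the reactant end of the path and -0.55 e on S2 at the transition state. On the leaving sulfur, the pair is 0.04 e on S7 at the reactant end of the path and -0.17 e on S7 at the transition state. The frontier orbitals speak to the same question, and here the gap from the HOMO of partner A to the LUMO of partner B at B3LYP-D3(BJ)/ma-def2-SVP (with p functions on hydrogen), 3.6 eV, is smaller than the gap from the HOMO of partner B to the LUMO of partner A at B3LYP-D3(BJ)/ma-def2-SVP (with p functions on hydrogen), 7.2 eV.

Energies come next, with their convention: unless something else is named, barriers are counted from the complex of the two partners and given in electronic energy, in a conductor-like polarizable continuum model of water, at ωB97M-V/def2-TZVP//B3LYP-D3(BJ)/ma-def2-SVP (with p functions on hydrogen); the geometries were optimised in that medium too. What does it cost to bend each partner into shape? In the calculation, the electronic distortion energy of partner A at B3LYP-D3(BJ)/ma-def2-SVP (with p functions on hydrogen) in a conductor-like polarizable continuum model of water, 0.1 kcal/mol, is smaller than that of partner B, 8.3 kcal/mol. Computed alongside it is an electronic interaction energy of -11.3 kcal/mol between the two distorted partners at the transition state at B3LYP-D3(BJ)/ma-def2-SVP (with p functions on hydrogen) in a conductor-like polarizable continuum model of water.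

How high is the climb, then? The calculation gives a barrier of 7.6 kcal/mol at ωB97M-V/def2-TZVP//B3LYP-D3(BJ)/ma-def2-SVP (with p functions on hydrogen) in a conductor-like polarizable continuum model of water, in electronic energy, above the complex of the two partners. And where does the step end? Its far side comes with a -11.7 kcal/mol reaction energy at ωB97M-V/def2-TZVP//B3LYP-D3(BJ)/ma-def2-SVP (with p functions on hydrogen) in a conductor-like polarizable continuum model of water, in electronic energy, between the minima at the two ends of the path.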